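We begin at the reactant end of the path, with each bond as drawn on the left of the arrow: `c1cncc([C:8]#[C:6][CH2:2][B:4]2OCCO2)c1.[CH2:7]=[O:9]>>c1cncc([C:8](=[C:6]=[CH2:2])[CH2:7][O:9][B:4]2OCCO2)c1`. Let us read the left side slowly. A pyridine ring carries C8, C8 is joined to C6 by a triple bond, and C6 is joined by a single bond to the methylene carbon C2. C2 holds the boron atom B4, and B4 carries two ring oxygens of its own. The second molecule is formaldehyde, with C7 doubly bonded to O9.

The step drawn here, read from left to right, is a propargylboration of an aldehyde, in which the far end of the triple bond takes the carbonyl carbon over a ring of six.

Now the right side. C7 is bonded to C8, O9 is bonded to B4, and C2 has lost its boron. So C8-C7 forms, B4-O9 forms and C2-B4 breaks. O9-C7 drops to a single bond. The drawing also turns C8-C6 from a triple into a double bond and C6-C2 from a single into a double bond, so C8, C6 and C2 end as a chain of two adjacent double bonds, with C2 as a methylene end. B4 ends with three oxygens on it.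

Two conventions go on the board now. Bond orders are Wiberg bond orders in the IAO basis. Energies are given in electronic energy at B3LYP-D3(BJ)/def2-SVP in the gas phase and a barrier is counted from the complex of the two partners, unless something else is named.

Let us keep our eyes on O9 and B4, and on the two carbons C8 and C7. 50% into the stretch of the path in which the bonds change, the electronic energy at B3LYP-D3(BJ)/def2-SVP in the gas phase stands at 8.9 kcal/mol above the complex of the two partners; C8-C7 is 2.36 Å long (bond order 0.19), B4-O9 is 1.58 Å long (0.64), C2-B4 is 1.70 Å long (0.72).

Where does the transition state lie? 59% of the stretch of the path in which the bonds change lies before the transition state. The climb to that saddle point is a barrier that comes to 9.4 kcal/mol in electronic energy above the complex of the two partners at B3LYP-D3(BJ)/def2-SVP in the gas phase. Beside it we set a barrier that comes to 11.1 kcal/mol in electronic energy above the complex of the two partners at ωB97M-V/def2-TZVP//B3LYP-D3(BJ)/def2-SVP in the gas phase.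

How far have the three forming and breaking bonds come there? At the transition state the three forming and breaking bonds stand, on average, at 42% of their change in bond order; under 40% counts as early and over 60% as late, so it is central; the per cent of the stretch measures something else, the place on the way.

Which bond has moved further at that saddle point, B4-O9 or C8-C7? B4-O9 is further along than C8-C7 at the transition state.

And do the bonds change together or one after the other? Along the path B4-O9 changes before C2-B4.

Now we take C8-C7 and C2-B4, the bond that forms at carbon and the bond that breaks at carbon. Along the path C8-C7 and C2-B4 change together. Along the path the bonds change in one stage.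

We look once more at C2 and B4, and at C8 and C7, the atoms of the new carbon-carbon bond. 98% into the stretch of the path in which the bonds change, the electronic energy at B3LYP-D3(BJ)/def2-SVP in the gas phase stands at 18.4 kcal/mol below the complex of the two partners; C8-C7 is 1.56 Å long (bond order 0.92), B4-O9 is 1.36 Å long (1.09), C2-B4 is 2.43 Å long (0.08).

The path goes on beyond the point at 98% of that stretch: the energy there is still 19.1 kcal/mol above the minimum at the product end of the path. The step has a reaction energy that comes to -37.5 kcal/mol in electronic energy between the minima at the two ends of the path at B3LYP-D3(BJ)/def2-SVP in the gas phase.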